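The bonds to be made and broken are read from the drawn reaction `C[C@:6]1([CH:9]=O)[CH:3]=[CH:4][CH:1]=[C:7]1C=O>>C[C:6]1=[CH:3][CH:4]=[CH:1][C@@:7]1(C=O)[CH:9]=O`: C9-C7 forms and C9-C6 breaks. As drawn, from left to right, this step is a [1,5]-sigmatropic shift of an acyl group around a cyclopentadiene ring.

The reactant `C[C@:6]1([CH:9]=O)[CH:3]=[CH:4][CH:1]=[C:7]1C=O` has a five-membered carbon ring, made up of C6, C3, C4, C1 and C7 in that order, with C7 joined back to C6. As drawn, the ring holds two double bonds, C4-C3 and C7-C1, and these are linked through the single bond C1-C4. C6 is the saturated ring atom. It has no hydrogen and four carbon neighbours: C3 and C7 in the ring, the carbon of a methyl group, and C9, the carbon of a formyl group. C7 also has no hydrogen, and it carries another formyl group, which is unlabelled. C3, C4 and C1 each bear one hydrogen. C6 and C7 are neighbours in the ring, so the new bond to C9 is made at the ring atom adjacent to the one that holds C9 in the reactant. C9 keeps its hydrogen and its oxygen throughout. In the same step, the ring bonds change their orders as drawn: C4-C3 drops to a single bond, C7-C1 drops to a single bond, C6-C3 rises to a double bond, and C1-C4 rises to a double bond.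

What is new in the product `C[C:6]1=[CH:3][CH:4]=[CH:1][C:7]1(C=O)[CH:9]=O` is the placing of the saturated ring atom and of the double bonds. C7 is now the saturated ring atom and bears both formyl groups, while C6 is doubly bonded to C3 and bears the methyl group alone.

In this class one molecule passes through the saddle point; level, geometries and harmonic frequencies: B3LYP-D3(BJ)/def2-SVP; an ideal gas, 298.15 K, 1 atm; barriers count from the reactant at its lowest located minimum. Added here are the changes in zero-point energy and thermal enthalpy and the entropy term, which is minus the temperature times the change in entropy. A correction of -0.6 kcal/mol leads from 16.4 kcal/mol in electronic energy to 15.8 kcal/mol in free energy. 145 reactions of the class are counted: their median correction is -0.6 kcal/mol, and four of five run from -1.4 kcal/mol to +0.1 kcal/mol; here it lies inside that range. Taking 0.6 kcal/mol off the electronic barrier of each of these reactions gave the one in free energy to within 0.8 kcal/mol in at least four cases in five: the margin to keep. 16.4 kcal/mol less 0.6 kcal/mol leaves 15.8 kcal/mol; computed: 15.8 kcal/mol; the gap, 0.0 kcal/mol, lies inside the margin.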